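`C[C:7](=O)[O:2]/[CH:6]=[N:4]/c1ccc(Cl)cc1`

An acetyl group sits on O2 and a para-chlorophenyl ring sits on N4 in the reaction as drawn: `C[C:7](=O)[O:2]/[CH:6]=[N:4]/c1ccc(Cl)cc1>>C[C:7](=O)[N:4](c1ccc(Cl)cc1)[CH:6]=[O:2]`. The step drawn here, read from left to right, is a Mumm rearrangement. The reactant `C[C:7](=O)[O:2]/[CH:6]=[N:4]/c1ccc(Cl)cc1` is an open chain in which O2 links two carbons. One is the acetyl carbon C7, which also bears a methyl group and a carbonyl oxygen. The other is C6, which bears one hydrogen and a double bond to N4. N4 is the imine nitrogen, and its second substituent is the aryl ring. Four bonds among these atoms change in the step. At C7, N4-C7 forms and O2-C7 breaks. At C6, C6-N4 drops to a single bond and C6-O2 rises to a double bond. The product `C[C:7](=O)[N:4]([CH:6]=[O:2])c1ccc(Cl)cc1` is an imide: N4 now bears the acetyl group, the aryl ring and C6, and C6 with O2 has become a formyl group. In this class one molecule passes through the saddle point; level, geometries and harmonic frequencies: B3LYP-D3(BJ)/def2-SVP, gas phase; both barriers count from the reactant at its lowest located minimum. At absolute zero the vibrations still hold energy, the zero-point energy; its change up to the saddle point corrects the electronic barrier. This step's correction, -0.9 kcal/mol, is the barrier with zero-point energy, 21.7 kcal/mol, less the electronic barrier, 22.6 kcal/mol. The class is counted over 155 steps: their median correction is -0.8 kcal/mol, and four in five of them fall between -1.1 kcal/mol and -0.6 kcal/mol; the step told here lies inside that range. With only the electronic barrier of a further step in hand: take off 0.8 kcal/mol, keep 0.3 kcal/mol as margin; at least four of five counted steps lay inside. 22.6 kcal/mol less 0.8 kcal/mol leaves 21.8 kcal/mol; computed: 21.7 kcal/mol; the gap, 0.1 kcal/mol, lies inside the margin.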